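How far along its path does the saddle point of this step lie, and where does the step stand among others of its class? At the reactant end of the path, before any bond has started to change, the step as drawn, with its reacting atoms labelled, is `CC(C)/[CH:4]=[S+:2]/[O-:5].C/[CH:9]=[CH:7]/C(F)(F)F>>CC(C)[C@H:4]1[S:2][O:5][C@H:9](C)[C@H:7]1C(F)(F)F`. As drawn, from left to right, this step is a 1,3-dipolar cycloaddition of a sulfine (a thiocarbonyl oxide) to an alkene.

The molecule on the left is the sulfine. Its three reacting atoms run in a chain, C4, S2, O5. C4 is joined to S2 by a double bond, and S2 is joined to O5 by a single bond. S2 carries a formal positive charge and O5 a formal negative charge. C4 bears one hydrogen and an isopropyl group. The other molecule is the alkene, with C7 and C9 joined by a double bond. C9 bears one hydrogen and a methyl group. C7 bears one hydrogen and a trifluoromethyl group, and the three fluorines stand on the carbon attached to C7.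

Reading across the arrow, two bonds form. C4-C7 forms between the carbon end of the sulfine and the alkene carbon that bears the trifluoromethyl group. O5-C9 forms between the oxygen end of the sulfine and the alkene carbon that bears the methyl group. C4-S2 drops to a single bond. C7-C9 drops to a single bond. S2-O5 is drawn as a single bond on both sides of the arrow. No bond is drawn as breaking, and every atom of both molecules stays in the product. The formal charges on S2 and O5 are absent from the product as drawn.

In the product, C4, S2, O5, C9 and C7 make up a ring of five members, with sulfur and oxygen bonded to each other and three carbons completing it. The isopropyl group stays on C4, the methyl group on C9 and the trifluoromethyl group on C7. C7 stands between C4 and C9 in the ring. Each of these three ring carbons keeps its one hydrogen and is drawn with a defined configuration.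

At the saddle point the reacting atoms form a ring of five atoms, and the transition state is exo. Endo and exo go by the alkene's methyl group here, and not by its trifluoromethyl group.

A bond's progress is the share made of its change in Wiberg bond order from end to end of the path; the energies, electronic, in the gas phase, at B3LYP-D3(BJ)/def2-SVP, count from the complex of the two partners. The step has a barrier of 15.4 kcal/mol and a reaction energy of -32.1 kcal/mol. The saddle point in numbers: C4-C7 2.28 Å (bond order 0.36) and O5-C9 2.06 Å (bond order 0.36). On the mean the two forming bonds have come 37% of their way at the saddle point; the 299 steps of its class computed alike show a median of 37%, eight of ten between 33% and 39%: this step lies inside that span. Up to a reaction energy of -30.6 kcal/mol, their median, these steps make up the more downhill half, with saddle points at a median of 36%; the other half at 38%: in this class the bonds have come less far at the saddle points of the more downhill steps; this step is of the more downhill half. Beside two other classes computed alike, from the most downhill on, each with its median reaction energy and the median of how far the bonds have come at its saddle points: a 1,3-dipolar cycloaddition of an azimine to an alkyne, 158 steps: -51.5 kcal/mol, 30%; this step's class, 299 steps: -30.6 kcal/mol, 37%; a Chugaev elimination, 42 steps: +2.6 kcal/mol, 45%. A next step of this step's class has 4 points to allow for around the class's median: eight of ten or more of its steps keep within that; less far the more downhill that next step is. A basis as small as def2-SVP describes oxidised sulfur poorly. With the geometries unchanged, a better level, ωB97M-V/def2-TZVP, gives this step a barrier of 23.7 kcal/mol and a reaction energy of -26.5 kcal/mol. At ωB97M-V/def2-TZVP the median reaction energy for this step's class would be about -27 kcal/mol in place of -30.6 kcal/mol.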